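Let's begin with what you can read straight off the drawing. In `C[C:6]#[N+:7][N-:8]c1ccc(C#N)cc1` a methyl group sits on C6, and C6 is triple-bonded to N7, which bears the formal positive charge. N7 is joined to N8, which bears the formal negative charge and also carries a benzene ring with a cyano group on it. In `CS(=O)(=O)[C:9]#[N:1]` a methylsulfonyl group sits on C9, and C9 is triple-bonded to N1. So you have a chain of three atoms with a methyl-bearing carbon at one end and a ring-bearing nitrogen at the other, and in the second molecule a carbon-nitrogen triple bond whose carbon carries the sulfur. Here is the whole step as drawn: `C[C:6]#[N+:7][N-:8]c1ccc(C#N)cc1.CS(=O)(=O)[C:9]#[N:1]>>CS(=O)(=O)[c:9]1[n:8](-c2ccc(C#N)cc2)[n:7][c:6](C)[n:1]1`.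

As drawn, from left to right, this step is a 1,3-dipolar cycloaddition of a nitrile imine to a cyano group.

Now read the labels across the arrow. C6-N1 forms, and N8-C9 forms: those are the two new bonds. C6-N7 and N1-C9, drawn as triple bonds on the left, stand as ring bonds on the right. The product has a five-membered ring of three nitrogens and two carbons. In that ring N7 sits between N8 and C6, and N1 sits between C6 and C9. The methyl group, the methylsulfonyl group and the benzene ring with its cyano group all stay attached.

That much comes from the drawing alone. Now to the calculation: here the level is B3LYP-D3(BJ)/def2-SVP in the gas phase, energies are told in electronic energy and a barrier is measured from the complex of the two partners, save where something else is named. The charges are IAO charges and the bond orders are of Wiberg's kind, in the IAO basis.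

Follow the path from the reactant end toward the ring. Where on that path does the transition state lie? 28% of the stretch of the path in which the bonds change lies before the transition state. How far have the two forming bonds come at that transition state? At the transition state the two forming bonds stand, on average, at 16% of their change in bond order; under 40% counts as early and over 60% as late, so it is early; the per cent of the stretch measures something else, the place on the way. Along the path the bonds change in one stage.

And how high is the transition state? The calculation gives a barrier that comes to 4.8 kcal/mol above the complex of the two partners, in electronic energy at B3LYP-D3(BJ)/def2-SVP in the gas phase. Beside it stands a barrier that comes to 6.5 kcal/mol above the complex of the two partners, in electronic energy at ωB97M-V/def2-TZVP//B3LYP-D3(BJ)/def2-SVP in the gas phase.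

Go on past the transition state and keep your eye on two pairs of atoms: C6 with N1, and N8 with C9. How far apart do they stand at the midpoint of the stretch, and what is the energy there? The point at 50% of the stretch of the path in which the bonds change has an electronic energy at B3LYP-D3(BJ)/def2-SVP in the gas phase of 0.2 kcal/mol below the complex of the two partners, with 2.00 Å for C6-N1 (bond order 0.47), 1.98 Å for N8-C9 (0.47).

Where do those two pairs stand further along the stretch? The point at 97% of that stretch has an energy of -58.8 kcal/mol, with 1.42 Å for C6-N1 (bond order 1.20), 1.45 Å for N8-C9 (1.15).

From the point at 97% of that stretch the energy has 18.4 kcal/mol yet to fall to the minimum at the product end of the path. The step as a whole carries a -77.2 kcal/mol reaction energy between the minima at the two ends of the path, in electronic energy at B3LYP-D3(BJ)/def2-SVP in the gas phase.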